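`Clc1cccc([C:6]2=[C:3](Cl)[CH2:1][C:8](=[O:5])[CH2:7]2)c1`

Which bonds change in this ring ketone, and what stands on the product side?

Look at the drawing, where a carbonyl group at C8, with O5 as its oxygen, sits between the two methylene carbons C1 and C7: `Clc1cccc([C:6]2=[C:3](Cl)[CH2:1][C:8](=[O:5])[CH2:7]2)c1>>[O+:5]#[C-:8].Clc1cccc([C:6]([C:3](Cl)=[CH2:1])=[CH2:7])c1`.

The step drawn here, read from left to right, is a cheletropic loss of carbon monoxide from a cyclic ketone to a diene.

Let us take the ketone slowly. Its ring has five atoms: C8, C1, C3, C6 and C7. C3 and C6 are joined by a double bond. C3 bears a chlorine atom, and C6 bears a meta-chlorophenyl ring.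

Now turn to the right-hand side, where you will find two molecules. One is carbon monoxide, `[C-:8]#[O+:5]`, made up of C8 and O5 and drawn with a triple bond, a formal negative charge on C8 and a formal positive charge on O5. The other is the open-chain diene `[CH2:1]=[C:3](Cl)[C:6](=[CH2:7])c1cccc(Cl)c1`, whose four-carbon chain runs C1, C3, C6, C7.

Two bonds break, C1-C8 and C7-C8, and both of them belong to C8. C1-C3 rises to a double bond, and so does C6-C7, while C3-C6 drops to a single bond. C1 and C7 are the methylene ends of the diene, and C3 and C6 are its inner carbons.

The two levels differ in how the energy is computed, not in the structures: the geometries are those of B3LYP-D3(BJ)/def2-SVP; the energies are electronic, in the gas phase; a reaction energy is the difference between the separate, relaxed molecules of the two sides.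

For this step the calculation gives a reaction energy of 32.5 kcal/mol at B3LYP-D3(BJ)/def2-SVP and of 25.6 kcal/mol at B3LYP-D3(BJ)/def2-TZVP: the reaction energy shifts by -6.9 kcal/mol.

Within the class, over 454 counted steps, the median shift is -6.3 kcal/mol, with eight of ten between -6.9 kcal/mol and -5.6 kcal/mol; this step is among those counted and lies at the lower end of that span.

With a further step of this class in hand, the reaction energy at B3LYP-D3(BJ)/def2-TZVP is estimated as the one at B3LYP-D3(BJ)/def2-SVP less 6.3 kcal/mol, give or take 0.7 kcal/mol, that span's farthest reach from its median; the margin tells how well the one level can stand in for the other in this class, not how accurate either is.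

This step by the rule: 32.5 kcal/mol less 6.3 kcal/mol comes to 26.2 kcal/mol, where B3LYP-D3(BJ)/def2-TZVP gives 25.6 kcal/mol, 0.6 kcal/mol away, inside the margin.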